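The question is how far, and which way, the barrier of the step `C[C:3](C[CH2:4][OH:2])=[O:8]>>C[CH:3](C[CH:4]=[O:2])[OH:8]` is corrected between two kinds of energy, and what margin to keep on a further step of its class. The bonds change in a ring of six reacting atoms at the saddle point: C3, H4, C4, O2, H2 and O8. What changes in this step is this: a carbon-hydrogen bond forms, a hydrogen-oxygen bond forms, a carbon-hydrogen bond breaks, a hydrogen-oxygen bond breaks, a carbon-oxygen single bond becomes a double bond and a carbon-oxygen double bond becomes a single bond; the class of this step holds steps that start from one molecule, taken from two public data sets and computed anew, that share one pattern of such changes with it. Membership goes by the changing bonds and by which of them share an atom, not by what else the molecule bears; the largest member has 10 non-hydrogen atoms. The reactant is an open chain that holds a ketone and a primary alcohol. C3 is the carbonyl carbon of the ketone: it is double-bonded to O8 and bears a methyl group and a methylene group. That methylene group joins C3 to C4, which bears O2, H4 and one further hydrogen, and O2 carries H2. C4-H4 breaks and C3-H4 forms, which places H4 on the carbonyl carbon. O2-H2 breaks and O8-H2 forms, which places H2 on the carbonyl oxygen. In the same step C4-O2 rises to a double bond and C3-O8 drops to a single bond. The product is an aldehyde and a secondary alcohol in one chain: C4 is now the aldehyde carbon, and C3 bears the former H4 and the new hydroxyl group of O8 and the former H2. In this class one molecule passes through the saddle point; its barriers here are measured from the minimum at the reactant end of the path, at B3LYP-D3(BJ)/def2-SVP, on that level's own geometries and harmonic frequencies, the gas ideal at 1 atm, 298.15 K. A Gibbs free energy of activation adds to the electronic barrier the changes in zero-point energy, thermal enthalpy and, times minus the temperature, entropy. This step's barrier goes from 57.2 kcal/mol in electronic energy to 53.8 kcal/mol in free energy: by -3.4 kcal/mol. Over 76 counted steps of the class: a median correction of -3.2 kcal/mol, -4.3 kcal/mol to -2.5 kcal/mol for four in five; this step's correction lies inside that range. With 3.2 kcal/mol taken off, the electronic barrier met the barrier in free energy within 1.1 kcal/mol in at least four of five counted steps; the same serves for a further step of the class. What the median correction gives here, 54.0 kcal/mol, misses the computed 53.8 kcal/mol by 0.2 kcal/mol: inside the margin.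

How often such an estimate holds was counted on some computed cases of the class; for further cases it may hold less often.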